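What lay before the forecaster was the drawing, `CC(C)(C)[N+:4](=[CH2:1])[O-:2].COC(=O)[CH:9]=[CH2:6]>>COC(=O)[C@@H:9]1[O:2][N:4](C(C)(C)C)[CH2:1][CH2:6]1`. It was also told which bonds change, and it knew the level and the medium. Every number of the calculation stayed hidden from it: every energy, every length and every bond order.

The step drawn here, read from left to right, is a 1,3-dipolar cycloaddition of a nitrone to an alkene.

Partner A is `[CH2:1]=[N+:4]([O-:2])C(C)(C)C`, which bears C1, O2 and N4, and partner B is `[CH2:6]=[CH:9]C(=O)OC`, which bears C6 and C9.

What can anyone read off the drawing? C1 is the methylene end of partner A, N4 carries the tert-butyl group and the formal positive charge, and O2 carries the formal negative charge. In partner B, C6 is the unsubstituted end of the double bond and C9 carries the ester group. Two bonds form, C1-C6 and O2-C9, and the product holds a ring of five atoms: O2, N4, C1, C6 and C9. C1-N4 drops to a single bond, and C6-C9 drops to a single bond. The drawing leaves three questions open: how long the two forming bonds are at the transition state, where on the path that state lies, and how high the climb to it is.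

The forecaster reasoned that the ester group on C9 would draw electron density out of the alkene. It reasoned that C6 would then carry the largest coefficient for attack by C1. The forecaster expected C1-C6 to be the more developed bond at the transition state. O2-C9 should stay the longer of the two, since it would join the carbon with the ester group and the smaller coefficient. Both forming bonds were expected to be still long at that point. The forecaster concluded that the transition state would be early, and it linked this to an exothermic ring closure. For the barrier, the forecaster reasoned from a favourable orbital match in a concerted step. An attraction between the ester group and the nitrone was thought to help as well.

What has to be known before anything else is the geometry of the saddle point. How far apart do the two carbons stand there? The optimised structure has a C1-C6 distance of 2.00 Å at the transition state. The forecast of 2.18 Å for C1-C6 proved 0.18 Å too long. A yardstick comes from the finished ring, with a C1-C6 distance of 1.54 Å at the product end of the path.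

And the oxygen and its carbon partner? The optimised structure puts them at an O2-C9 distance of 2.30 Å at the transition state. The forecast of 2.40 Å for O2-C9 proved 0.10 Å too long, which counts as a hit. The finished ring has an O2-C9 distance of 1.43 Å at the product end of the path.

How much of each new bond exists at the saddle point? A distance alone leaves that open, and a second measure is needed. By bond order is meant the Wiberg bond order in the IAO basis, by charge the IAO charge, at B3LYP-D3(BJ)/def2-SVP. The calculation arrives at a C1-C6 bond order of 0.51 at the transition state and an O2-C9 bond order of 0.25. C1-C6 has covered 50% of the way to its product bond order, and O2-C9 has covered 25% of the way to its product bond order. The two forming bonds have made 38% of their change in bond order on average. The pair also shows a synchronicity of 0.68 at the transition state. Where does that leave the saddle point on the path? The blind forecast that the transition state would be early holds: the transition state is early.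

A sceptic then asks about the other side of the ledger: what of the bonds that give up order along the way? The same structure shows a C1-N4 bond order of 1.31 at the transition state, a C6-C9 bond order of 1.44 and an N4-O2 bond order of 1.30.

Has charge passed between the two molecules by this point? Partner A has given up 0.10 e of charge at the transition state, and partner B has taken up 0.10 e of charge at the transition state. The oxygen of partner A shows O2 with a charge of -0.49 e at the reactant end of the path and then O2 with a charge of -0.40 e at the transition state. Which pairing of frontier orbitals lies closer in energy? The gap from the HOMO of partner B to the LUMO of partner A at B3LYP-D3(BJ)/def2-SVP, 7.0 eV, is larger than the gap from the HOMO of partner A to the LUMO of partner B at B3LYP-D3(BJ)/def2-SVP, 4.6 eV.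

Only now do energies enter, and their terms have to be fixed beforehand. Unless something else is named, an energy here is an electronic energy at B3LYP-D3(BJ)/def2-TZVP on geometries from B3LYP-D3(BJ)/def2-SVP in the gas phase and a barrier is counted from the separated molecules. What does it cost to bend the two molecules into this arrangement? The electronic distortion energy of partner B at B3LYP-D3(BJ)/def2-SVP in the gas phase, 9.1 kcal/mol, is smaller than that of partner A, 14.1 kcal/mol. What do the two bent molecules then offer each other? The calculation has an electronic interaction energy of -22.8 kcal/mol between the two distorted partners at the transition state at B3LYP-D3(BJ)/def2-SVP in the gas phase. And the step as a whole, from one side of the drawing to the other? Between the two sides lies a -20.9 kcal/mol reaction energy at B3LYP-D3(BJ)/def2-TZVP//B3LYP-D3(BJ)/def2-SVP in the gas phase, in electronic energy, between the separate, relaxed molecules of the two sides.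

That leaves the climb itself, and the first thing to ask of it is how much it depends on the method. One set of structures, the saddle point and the minima on both sides as optimised at B3LYP-D3(BJ)/def2-SVP, gives a barrier in electronic energy above the separated molecules in the gas phase of 3.4 kcal/mol at M06-2X/6-31G(d), 8.2 kcal/mol at ωB97M-V/def2-TZVP, 8.5 kcal/mol at ωB97X-D/def2-TZVP and 6.7 kcal/mol at B3LYP-D3(BJ)/def2-TZVP. The blind forecast of 11.0 kcal/mol for the barrier in electronic energy above the separated molecules at B3LYP-D3(BJ)/def2-TZVP//B3LYP-D3(BJ)/def2-SVP in the gas phase proved 4.3 kcal/mol too high. With the geometries unchanged, a better level, ωB97M-V/def2-TZVP, gives this step a reaction energy of -31.5 kcal/mol.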